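How close do a carbon radical and the alkene of acrylonitrile stand at the saddle point, and how high does the barrier lie? The step as drawn is `C(c1ccccc1)C[CH:1]O[C@H](C)C(N1[C@H](Cc2ccccc2C1)C(O)=O)=O.[CH2:6]=[CH:7]C#N>>c1cc2c(cc1)CN([C@@H](C(O)=O)C2)C([C@@H](C)O[C@H:1]([CH2:6][CH:7]C#N)CCc1ccccc1)=O`. The drawing shows an attack of a carbon radical on an alkene with an acceptor group.

In the substrate, C1 is the radical carbon: it bears one hydrogen, the ether oxygen and a two-carbon chain that carries a phenyl ring. On the other side of the ether oxygen stands a carbon with a methyl group and an amide carbonyl. The amide nitrogen belongs to a six-membered ring that is fused to a benzene ring and bears a carboxylic acid group. In the acrylonitrile, C6 is the unsubstituted methylene end, and C7 bears the cyano group. As drawn, one bond forms, C1-C6, and C6-C7 turns into a single bond. In the product the radical carbon is C7, next to the cyano group, and C1 is a stereocentre.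

Two questions arise from the drawing. How far apart are C1 and C6 at the saddle point, and how long is C6-C7 there? The alkene has C6-C7 measuring 1.33 Å at the reactant end of the path. The calculation places C1-C6 measuring 2.39 Å at the saddle point, beside a C6-C7 length of 1.35 Å in the transition structure. Against these stand C1-C6 measuring 1.55 Å at the path's product end and C6-C7 measuring 1.49 Å at the end of the path.

Now the energies: barriers count from the complex of both partners, as gas-phase free energy (Grimme's treatment of low modes, at 298 K and 1 atm). The origin of the energies and coordinates is a neural network potential, OrbMol v2. How high is the climb? The computation yields a 3.4 kcal/mol barrier. And where does the step finish? The two sides differ by a -20.6 kcal/mol reaction energy between the two end minima. Only one starting conformer and arrangement of the partners was followed. The potential was trained to match ωB97M-V in def2-TZVPD.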